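The forecaster pictured `Fc1ccc(/[CH:9]=[S+:5]/[O-:3])cc1.CS[CH:1]=[CH2:7]>>CS[C@@H:1]1[O:3][S:5][C@@H:9](c2ccc(F)cc2)[CH2:7]1` as a three-atom chain adding across a carbon-carbon double bond. The step drawn here, read from left to right, is a 1,3-dipolar cycloaddition of a sulfine (a thiocarbonyl oxide) to an alkene. Partner A is `[O-:3]/[S+:5]=[CH:9]/c1ccc(F)cc1`, which bears O3, S5 and C9, and partner B is `[CH2:7]=[CH:1]SC`, which bears C1 and C7.

Reading the drawing: in partner A, S5 is bonded to both O3 and C9, with a formal positive charge on S5 and a formal negative charge on O3, and C9 carries the fluorophenyl ring. Partner B has the methylthio group on C1, and C7 is the methylene end of the double bond. Two bonds form, C9-C7 and O3-C1, and that closes a ring of five atoms in which O3 and S5 stay bonded to each other. The C9-S5 double bond and the C7-C1 double bond each drop to a single bond in the drawing.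

The forecaster reasoned that the methylthio group on C1 would push electron density onto C7. The forecaster inferred that C7 would be the nucleophilic end of the alkene. It thought that C9 would be the electrophilic end of the dipole. The forecaster concluded that C9-C7 should be shorter than O3-C1 at the transition state. It reasoned that O3-C1 would close late because the oxygen would meet a partly positive C1 only once the other bond had advanced. The forecaster judged the sulfine a moderate dipole and the alkene only modestly activated. It expected the charge complementarity of the partners to lower the barrier somewhat. It expected a central transition state, with both forming bonds still stretched relative to the product ring. The forecaster guessed a figure for the barrier and a distance for each forming bond.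

Now for the computed structure. The saddle point has a single imaginary frequency of 409i cm-1. This is the exo transition state, and its reacting atoms form a ring of five atoms. Start with the carbon-carbon contact: the optimised structure has a C9-C7 distance of 2.05 Å at the transition state. The forecast of 2.20 Å for C9-C7 came out 0.15 Å too long, which counts as a hit. The path ends with a C9-C7 distance of 1.54 Å at the product end of the path.

Over on the oxygen side, the calculation holds an O3-C1 distance of 2.40 Å at the transition state. The forecast of 2.50 Å for O3-C1 came out 0.10 Å too long, which counts as a hit. The ring then closes with an O3-C1 distance of 1.41 Å at the product end of the path.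

How far have the bonds come? Bond orders are Wiberg bond orders in the IAO basis and charges are IAO charges, at B3LYP-D3(BJ)/def2-SVP. The forming bonds carry a bond order of 0.47 for C9-C7 at the transition state and a bond order of 0.23 for O3-C1. Inside the partners the same structure shows a bond order of 1.20 for C9-S5, a bond order of 1.45 for C7-C1 and a bond order of 1.13 for O3-S5. C9-C7 has covered 48% of the way to its product bond order, and O3-C1 has covered 22% of the way to its product bond order. The two forming bonds have made 35% of their change in bond order on average. The blind forecast that the transition state would be central does not hold: the saddle point is early.

The motion at the saddle point divides like this: C9-C7 makes up 84% of the stretching of the two forming bonds in the imaginary mode, and O3-C1 makes up 16% of the stretching of the two forming bonds in the imaginary mode. Along the path the bonds change in one stage, and along the path C9-C7 changes before O3-C1. The structure has a synchronicity of 0.64 at the transition state.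

Electrons next. Partner B has given up 0.20 e of charge at the transition state, and partner A has taken up 0.20 e of charge at the transition state. On the orbital side, the gap from the HOMO of partner A to the LUMO of partner B at B3LYP-D3(BJ)/def2-SVP, 6.3 eV, is larger than the gap from the HOMO of partner B to the LUMO of partner A at B3LYP-D3(BJ)/def2-SVP, 3.1 eV.

Energies come in now: energies are given in enthalpy at ωB97M-V/def2-TZVP//B3LYP-D3(BJ)/def2-SVP in the gas phase, unless something else is named, and a barrier is counted from the separated molecules. Bending each partner into shape has a price: the electronic distortion energy of partner B at B3LYP-D3(BJ)/def2-SVP in the gas phase, 7.2 kcal/mol, is smaller than that of partner A, 13.1 kcal/mol. Against that stands an electronic interaction energy of -18.4 kcal/mol between the two distorted partners at the transition state at B3LYP-D3(BJ)/def2-SVP in the gas phase. For the whole step the calculation has a -33.9 kcal/mol reaction energy in enthalpy between the separate, relaxed molecules of the two sides at ωB97M-V/def2-TZVP//B3LYP-D3(BJ)/def2-SVP in the gas phase.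

Last comes the barrier itself. With the saddle point and the minima on both sides kept as optimised at B3LYP-D3(BJ)/def2-SVP, the barrier in enthalpy above the separated molecules in the gas phase comes to 2.8 kcal/mol at B3LYP-D3(BJ)/def2-SVP, 3.3 kcal/mol at B3LYP-D3(BJ)/6-31G(d), 12.4 kcal/mol at M06-2X/def2-TZVP, 7.4 kcal/mol at ωB97X-D/def2-SVP and 12.8 kcal/mol at ωB97M-V/def2-TZVP. The blind forecast of 21.0 kcal/mol for the barrier in enthalpy above the separated molecules at ωB97M-V/def2-TZVP//B3LYP-D3(BJ)/def2-SVP in the gas phase came out 8.2 kcal/mol too high.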